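What is actually drawn? In `C[C:1](C)=[S+:6][O-:4]`, C1 carries two methyl groups and is joined to S6, and S6 carries O4; S6 bears the formal positive charge and O4 the negative one. In `C[C:5]#[C:8]c1ccc([N+](=O)[O-])cc1`, a triple bond joins C5 and C8, with a methyl group on C5 and the para-nitrophenyl ring on C8. C1 and O4 are the two ends of the chain through S6, and each of them must find one alkyne carbon.

There are two ways to pair them. On path 2, C1-C8 forms and O4-C5 forms, giving `C[C:5]1=[C:8](c2ccc([N+](=O)[O-])cc2)[C:1](C)(C)[S:6][O:4]1`. On path 1, C1-C5 forms and O4-C8 forms, giving `C[C:5]1=[C:8](c2ccc([N+](=O)[O-])cc2)[O:4][S:6][C:1]1(C)C`. Each product has a ring of five atoms. On both paths C1-S6 drops to a single bond, and the triple bond C5-C8 is left a double bond. What has to be known is how high each barrier stands, and what the two saddle points look like.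

From the structures the forecaster reasoned, probably mistakenly, that the two methyl groups would push density onto C1 and make it the nucleophilic end, which in this molecule is more likely the oxygen, O4. It thought that negative charge would sit most comfortably on C8 beside the nitrophenyl ring. The forecaster expected that C1 would attack C5 and that O4 would close onto C8. The forecaster argued that path 2 would bring the two methyl groups against the ring and would leave the charge poorly stabilized on C5. The forecaster expected that path 1 would have the lower barrier and guessed a figure for the gap between the two.

Barriers are counted from the separated molecules; unless something else is named they are given in electronic energy, in the gas phase, at ωB97M-V/def2-TZVP//B3LYP-D3(BJ)/def2-SVP. As to the two barriers, the blind forecast that path 1 would have the lower barrier does not hold: the barrier in electronic energy above the separated molecules at ωB97M-V/def2-TZVP//B3LYP-D3(BJ)/def2-SVP in the gas phase on path 1, 25.7 kcal/mol, is higher than that on path 2, 22.4 kcal/mol. The blind forecast of 3.0 kcal/mol for the gap by which path 1 would lie below the other, both barriers taken in electronic energy above the separated molecules at ωB97M-V/def2-TZVP//B3LYP-D3(BJ)/def2-SVP in the gas phase, came out 6.3 kcal/mol too large.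

What do the two saddle points look like? By bond order is meant the Wiberg bond order in the IAO basis, at B3LYP-D3(BJ)/def2-SVP. On either path the reacting atoms form a ring of five atoms at the transition state. How far apart are the new partners on path 2? The optimised structure has lengths of 2.46 Å for C1-C8 and 1.91 Å for O4-C5 at the transition state of path 2. And how far have those two bonds come? C1-C8 has covered 25% of the way to its product bond order, and O4-C5 has covered 39% of the way to its product bond order.

The same two questions go to path 1. Its saddle point has lengths of 2.16 Å for C1-C5 and 2.27 Å for O4-C8 at the transition state of path 1. Here C1-C5 has covered 39% of the way to its product bond order, and O4-C8 has covered 22% of the way to its product bond order. Which of these two bonds has come the greater distance? C1-C5 is further along than O4-C8 at the transition state of path 1. Where do the saddle points stand on the way from reactants to products? The transition state is early in both paths.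

What remains is the margin between the two barriers. The barrier in electronic energy above the separated molecules at ωB97M-V/def2-TZVP//B3LYP-D3(BJ)/def2-SVP in the gas phase of path 1 lies 3.3 kcal/mol above that of path 2. On these figures, path 2 is favoured over path 1, of the paths computed.

The products deserve a check of their own. C8 sits next to C1 in one ring and next to O4 in the other. How do the two rings stand against the starting molecules? The reaction energy in electronic energy between the separate, relaxed molecules of the two sides at ωB97M-V/def2-TZVP//B3LYP-D3(BJ)/def2-SVP in the gas phase on path 1, -44.7 kcal/mol, is higher than that on path 2, -46.5 kcal/mol.

One question is left: what do the same saddle points give at the level used for the geometries? The barrier in electronic energy above the separated molecules at B3LYP-D3(BJ)/def2-SVP in the gas phase on path 2, 11.3 kcal/mol, is lower than that on path 1, 15.5 kcal/mol.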